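The bonds to be made and broken are read from `C=C[C:7]#[N+:1][O-:3].FC(F)(F)/[N:6]=[CH:2]/c1ccccc1>>C=C[C:7]1=[N:1][O:3][C@H:2](c2ccccc2)[N:6]1C(F)(F)F`: C7-N6 and O3-C2 form, C7-N1 drops to a double bond, and N6-C2 drops to a single bond. No bond breaks outright. N1-O3 stands as a single bond in both drawings. The left-hand partner is the nitrile oxide `C=C[C:7]#[N+:1][O-:3]`, a chain of the three atoms C7, N1 and O3. C7 carries the vinyl group and is joined to N1 by a triple bond; N1 bears a formal positive charge and O3 a formal negative charge. The other partner is the imine `FC(F)(F)/[N:6]=[CH:2]/c1ccccc1`, whose N6-C2 double bond links a nitrogen bearing the trifluoromethyl group to a carbon bearing one hydrogen and the phenyl ring. Each end of the three-atom chain needs a new neighbour, and the imine double bond offers two atoms: C7 can pair with N6 and O3 with C2, or C7 with C2 and O3 with N6. The product `C=C[C:7]1=[N:1][O:3][C@H:2](c2ccccc2)[N:6]1C(F)(F)F` shows the pairing of C7 with N6 and of O3 with C2. Walking round its ring one meets C7, N1, O3, C2 and N6, and then C7 again: a ring of five atoms. The formal charges are gone in this structure. O3 has two single bonds, to N1 and to C2, and N6 has three, to C7, to C2 and to the trifluoromethyl carbon. C2 now has four different substituents, so it is a stereocentre, drawn as a single configuration. The vinyl group stays on C7 as drawn. At the saddle point between the two sides, the reacting atoms C7, N1, O3, C2 and N6 form a ring of five atoms. How high is this saddle point? Each number in a solvent rests on single points at the gas-phase geometries, in electronic energy at B3LYP-D3(BJ)/def2-SVP, and is set against the gas phase; the barrier is counted from the complex of the two partners; up to 0.5 kcal/mol counts as about the same. The calculation gives a barrier of 15.9 kcal/mol in the gas phase. For acetonitrile, the conductor-like model raises the barrier by 0.5 kcal/mol; SMD raises it by 0.3 kcal/mol: both count as about the same as in the gas phase. For toluene, the conductor-like model raises the barrier by 0.3 kcal/mol; SMD raises it by 0.4 kcal/mol: both count as about the same as in the gas phase. In the conductor-like model the barrier comes out about the same in acetonitrile and in toluene: 0.2 kcal/mol apart. The charges are IAO charges. The labelled atoms are C7, N1 and O3 of the nitrile oxide and N6 and C2 of the imine, the five atoms at which C7-N6 and O3-C2 form, C7-N1 drops to a double bond and N6-C2 drops to a single bond. At the transition state the labelled atoms bear 0.11 e less charge, signs aside, than at the reactant end of the path. In every 100 steps computed alike whose labelled atoms bear over 0.10 e less charge, signs aside, at the transition state, acetonitrile in the conductor-like model lowers the barrier in 31, raises it in 34 and leaves it about the same in 35: this step belongs to the 35 with about the same barrier; in SMD acetonitrile leaves this step's barrier about the same.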